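I start from `C[c:3]1[n:2][n:7][n:8](-c2ccc(-c3ccco3)cc2)[n:6]1>>C[C:3]#[N+:6][N-:8]c1ccc(-c2ccco2)cc1.[N:2]#[N:7]`, and two bonds have to go: C3-N2 breaks and N8-N7 breaks. As drawn, from left to right, this step is a loss of dinitrogen from a 2,5-disubstituted tetrazole to a nitrile imine. I read the ring off the drawing. It has five atoms: C3, N2, N7, N8 and N6. The methyl group sits on C3, and a phenyl ring carrying a furan ring sits on N8. N2 and N7 leave as `N#N`. C3, N6 and N8 stay in `CC#[N+][N-]c1ccc(-c2ccco2)cc1`, along with both of those groups.

Now the open questions. How high is the climb to the saddle point? What does the word barrier mean for this one saddle point? Which kind of energy do I count, and at which level? I will take these one at a time and commit to each answer before I move on.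

I need a convention before any number. Unless something else is named, an energy here is an electronic energy at ωB97M-V/def2-TZVP on geometries from B3LYP-D3(BJ)/def2-SVP in the gas phase, and a barrier is counted from the minimum at the reactant end of the path. The saddle point of this step carries a barrier in electronic energy above the minimum at the reactant end of the path at ωB97M-V/def2-TZVP//B3LYP-D3(BJ)/def2-SVP in the gas phase that comes to 46.9 kcal/mol.

I keep that saddle point and vary the kind of energy. Zero-point energy is my next stop, and there I write down a barrier in electronic energy with zero-point energy above the minimum at the reactant end of the path at ωB97M-V/def2-TZVP//B3LYP-D3(BJ)/def2-SVP in the gas phase that comes to 43.2 kcal/mol. The enthalpy of activation is the enthalpy of the saddle point minus that of the reactant minimum, with vibrational and thermal terms included. For this step I note a barrier in enthalpy above the minimum at the reactant end of the path at ωB97M-V/def2-TZVP//B3LYP-D3(BJ)/def2-SVP in the gas phase that comes to 43.9 kcal/mol. Free energy is the next kind, and here I find a barrier in free energy (harmonic, 1 atm) above the minimum at the reactant end of the path at ωB97M-V/def2-TZVP//B3LYP-D3(BJ)/def2-SVP in the gas phase that comes to 42.8 kcal/mol. Treating the low modes after Grimme, I get a barrier in free energy (low modes after Grimme, 1 atm) above the minimum at the reactant end of the path at ωB97M-V/def2-TZVP//B3LYP-D3(BJ)/def2-SVP in the gas phase that comes to 42.7 kcal/mol. Switching the standard state in the harmonic treatment, I reach a barrier in free energy (harmonic, 1 M) above the minimum at the reactant end of the path at ωB97M-V/def2-TZVP//B3LYP-D3(BJ)/def2-SVP in the gas phase that comes to 42.8 kcal/mol. With both switches in place, I arrive at a barrier in free energy (low modes after Grimme, 1 M) above the minimum at the reactant end of the path at ωB97M-V/def2-TZVP//B3LYP-D3(BJ)/def2-SVP in the gas phase that comes to 42.7 kcal/mol.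

Now I hold the geometries still and swap the level. What does each level give? The barrier in electronic energy above the minimum at the reactant end of the path in the gas phase, always with the saddle point and the minima on both sides as optimised at B3LYP-D3(BJ)/def2-SVP, comes to 39.0 kcal/mol at B3LYP-D3(BJ)/def2-SVP, 38.3 kcal/mol at B3LYP/6-31G(d), 45.5 kcal/mol at M06-2X/def2-TZVP, 46.3 kcal/mol at ωB97X-D/6-311+G(d,p) and 46.9 kcal/mol at ωB97M-V/def2-TZVP. I set each one against the level that made the geometries, one by one. In electronic energy in the gas phase, the change from B3LYP-D3(BJ)/def2-SVP to B3LYP/6-31G(d)//B3LYP-D3(BJ)/def2-SVP moves the barrier, counted from the minimum at the reactant end of the path, by 0.7 kcal/mol, which counts as about the same. In electronic energy in the gas phase, the change from B3LYP-D3(BJ)/def2-SVP to M06-2X/def2-TZVP//B3LYP-D3(BJ)/def2-SVP raises the barrier, counted from the minimum at the reactant end of the path, by 6.5 kcal/mol. In electronic energy in the gas phase, the change from B3LYP-D3(BJ)/def2-SVP to ωB97X-D/6-311+G(d,p)//B3LYP-D3(BJ)/def2-SVP raises the barrier, counted from the minimum at the reactant end of the path, by 7.3 kcal/mol.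

One question remains: where does the step lead? The step has a reaction energy of 18.4 kcal/mol in electronic energy between the minima at the two ends of the path at B3LYP-D3(BJ)/def2-SVP in the gas phase. It also has a reaction energy of 20.4 kcal/mol in electronic energy between the minima at the two ends of the path at ωB97M-V/def2-TZVP//B3LYP-D3(BJ)/def2-SVP in the gas phase.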